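Here is the structure: `[c:5]1(-[n:11]2[c:3](-[c:1]3[c:10](ccc[cH:8]3)[Cl:7])[n:6]c(C(F)(F)F)[cH:9]2)[cH:4]cc(-c2cc(S(=O)(C)=O)ccc2)cc1`. Start at the methylsulfonyl group, a sulfur carrying a methyl and its oxygens, which sits on a benzene ring. Meta to that group, the ring carries a second benzene ring, and at the para position of this second ring stands C5. C5 is bonded to N11, a nitrogen of an imidazole. Walking round the imidazole from N11 we pass C3, then N6, then a carbon bearing a trifluoromethyl group, then C9 with its hydrogen, and arrive back at N11. C3 carries the last ring, a chlorobenzene attached through C1, and C3-C1 is the bond that moves. Both geometries and energies were obtained with OrbMol v2, a neural network potential. Both atoms of this bond belong to aromatic rings, the imidazole on the C3 side and the chlorobenzene on the C1 side. No bond forms or breaks: this is a rotation about the bond that joins two aromatic rings, by way of the flat form. N11 and N6 are the ring neighbours of C3, and C8 and C10 are the ring neighbours of C1. Around C3-C1, C10 bears a chlorine, C8 bears a hydrogen, N11 bears an aryl ring and N6 is bare. Keep an eye on the chain C5-N11-C3-C1 too, as the ring on N11 and the ring on C3 sit on adjacent imidazole atoms.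

The drawing leaves several things open. Which atoms face each other when the rings pass? How far does the twist travel? How tight do the contacts get on each edge? Does the bond itself change, and does the angle at C1 give? Does any other bond turn along the way? And what does the whole passage cost?

Take the shape first. At the transition state N11 faces C8 and N6 faces C10. At the transition state the torsion N11-C3-C1-C10 comes to 180°. The twist about C3-C1 runs from about 75° through 0° at the transition state to about 80°. At the saddle point, where N6 meets C10, N6···Cl7 is down to 2.88 Å. Where N11 passes C8, the nearest approach is C5···H8 at 2.24 Å. C3-C1 keeps the value 1.48 Å from start to end. The angle C3-C1-C8 is 120° in the form it leaves, 121° at the saddle point and 120° in the form it reaches. C5-N11 turns as well on the way. The potential approximates ωB97M-V/def2-TZVPD.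

Now for the energies. Gas-phase electronic energy is meant, counted from the first minimum. The passage costs an 8.1 kcal/mol barrier. One starting conformer underlies the barrier. The end lies at 0.0 kcal/mol against the start, which counts as level. The passage with N11 facing C10 was not computed.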